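`CC(=O)N(C)c1ccc[c:5]([O:8][C:3](C)=[S:9])c1`

Two bonds have to change in this step: C5-S9 has to be made and C5-O8 has to be broken, and you can read both off the drawing, `CC(=O)N(C)c1ccc[c:5]([O:8][C:3](C)=[S:9])c1>>CC(=O)N(C)c1ccc[c:5]([S:9][C:3](C)=[O:8])c1`. Take the left side of the arrow with me. C5 is a carbon of the benzene ring, and it carries O8 by a single bond. O8 is joined to C3, and C3 holds a methyl group and a double bond to S9. Now take the right side. C5 carries S9, S9 is joined to C3, and C3 holds its methyl group and a double bond to O8. Count the neighbours of C5 as well: two ring carbons on each side of the arrow, then O8 on the left and S9 on the right. You will also see an amide group on the ring, meta to C5. Its nitrogen bears a methyl group and an acetyl group, and it is drawn alike on both sides.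

As drawn, from left to right, this step is a 1,3 shift of an aryl group from oxygen to sulfur in O-aryl thiono compounds.

The drawing also shows a change around C3: O8-C3 rises to a double bond, and C3-S9 drops to a single bond. So keep four atoms in view: C5, O8, C3 and S9.

You need two conventions in hand now. For the energies, unless something else is named, an energy here is an electronic energy at B3LYP-D3(BJ)/def2-SVP in the gas phase and a barrier is counted from the minimum at the reactant end of the path. For the bonds, the bond orders are of Wiberg's kind, in the IAO basis and the charges are IAO charges. Along the path the bonds change in one stage.

Now walk along the path with your eye on C5. Where do S9 and O8 stand from it? Once 3% of the stretch of the path in which the bonds change lies behind, the electronic energy at B3LYP-D3(BJ)/def2-SVP in the gas phase has come to 16.0 kcal/mol above the minimum at the reactant end of the path; C5-S9 measures 2.59 Å (bond order 0.07), C5-O8 measures 1.46 Å (0.90).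

How high is the barrier for carrying C5 from O8 over to S9? The calculation finds a 41.1 kcal/mol barrier at B3LYP-D3(BJ)/def2-SVP in the gas phase, in electronic energy, above the minimum at the reactant end of the path, and beside it stands a 43.1 kcal/mol barrier at ωB97M-V/def2-TZVP//B3LYP-D3(BJ)/def2-SVP in the gas phase, in electronic energy, above the minimum at the reactant end of the path.

Where does the transition state lie? The transition state is reached at 49% of the stretch of the path in which the bonds change.

Is that transition state early or late? Early or late is judged here by the bond orders: on average the two forming and breaking bonds have come 53% of their way at the transition state (early under 40%, late over 60%), which makes it central; the place on the way, in per cent of the stretch, is a second measure.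

Now look again at C5-S9 and C5-O8 on the path. Once 50% of the stretch of the path in which the bonds change lies behind, the electronic energy at B3LYP-D3(BJ)/def2-SVP in the gas phase has come to 41.1 kcal/mol above the minimum at the reactant end of the path; C5-S9 measures 2.28 Å (bond order 0.56), C5-O8 measures 1.87 Å (0.42).

At 50% of that stretch the path is not yet at its end: the energy there lies 53.7 kcal/mol above the minimum at the product end of the path. The calculation gives the step a -12.6 kcal/mol reaction energy at B3LYP-D3(BJ)/def2-SVP in the gas phase, in electronic energy, between the minima at the two ends of the path.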